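What can be read off the drawing alone? The three-atom partner `C[N-:3][N+:4]#[C:7]C(F)(F)F` carries a methyl group on N3 and a trifluoromethyl group on C7, with N4 between them. The alkyne `C[C:1]#[CH:8]` carries a methyl group on C1 and only a hydrogen on C8. C7-C1 forms and N3-C8 forms, so a ring closes, and the product `C[n:3]1[n:4][c:7](C(F)(F)F)[c:1](C)[cH:8]1` has the two carbon substituents on neighbouring ring atoms. At the transition state the reacting atoms form a ring of five atoms.

How high should the climb be? The forecaster reasoned that the dipole would take on new bonds with little reorganisation. It reasoned that the trifluoromethyl group would make C7 the electrophilic end, and that the methyl group on C1 would put the greater orbital weight on C8. The forecaster judged that joining C7 to C1 would be the poorer of the two alignments. It therefore expected a barrier somewhat above that of the other alignment. For the reaction energy the forecaster argued that two pi bonds would be traded for two sigma bonds, that the charge separation would vanish, and that an aromatic ring would result.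

Before any number, what convention applies? Stated once: what follows is electronic energy at ωB97M-V/def2-TZVP on geometries from B3LYP-D3(BJ)/def2-SVP in the gas phase wherever nothing else is named, with each barrier counted from the separated molecules. The saddle point then stands at a barrier of 9.8 kcal/mol in electronic energy above the separated molecules at ωB97M-V/def2-TZVP//B3LYP-D3(BJ)/def2-SVP in the gas phase. On that height, the blind forecast of 11.0 kcal/mol for the barrier in electronic energy above the separated molecules at ωB97M-V/def2-TZVP//B3LYP-D3(BJ)/def2-SVP in the gas phase was 1.2 kcal/mol too high, which counts as a hit. The products lie at a reaction energy of -116.1 kcal/mol in electronic energy between the separate, relaxed molecules of the two sides at ωB97M-V/def2-TZVP//B3LYP-D3(BJ)/def2-SVP in the gas phase. The blind forecast of -82.0 kcal/mol for the reaction energy in electronic energy between the separate, relaxed molecules of the two sides at ωB97M-V/def2-TZVP//B3LYP-D3(BJ)/def2-SVP in the gas phase was 34.1 kcal/mol too high.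

Which kind of energy is meant? With vibrations at their lowest level included, the calculation has a barrier of 10.6 kcal/mol in electronic energy with zero-point energy above the separated molecules at ωB97M-V/def2-TZVP//B3LYP-D3(BJ)/def2-SVP in the gas phase. The enthalpy of activation is the heat content of the transition state minus that of the starting point, thermal energy included. Here it is a barrier of 10.1 kcal/mol in enthalpy above the separated molecules at ωB97M-V/def2-TZVP//B3LYP-D3(BJ)/def2-SVP in the gas phase. The next kind brings a barrier of 23.0 kcal/mol in free energy (harmonic, 1 atm) above the separated molecules at ωB97M-V/def2-TZVP//B3LYP-D3(BJ)/def2-SVP in the gas phase. How are the low modes handled? Treated differently, they leave a barrier of 22.7 kcal/mol in free energy (low modes after Grimme, 1 atm) above the separated molecules at ωB97M-V/def2-TZVP//B3LYP-D3(BJ)/def2-SVP in the gas phase. And which standard state? Changing it as well yields a barrier of 20.8 kcal/mol in free energy (low modes after Grimme, 1 M) above the separated molecules at ωB97M-V/def2-TZVP//B3LYP-D3(BJ)/def2-SVP in the gas phase.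

From where is the count taken? The two partners can form a complex, and from there the same saddle point shows a barrier of 13.3 kcal/mol in electronic energy above the complex of the two partners at ωB97M-V/def2-TZVP//B3LYP-D3(BJ)/def2-SVP in the gas phase. In free energy the count from that zero comes to a barrier of 16.1 kcal/mol in free energy (harmonic, 1 atm) above the complex of the two partners at ωB97M-V/def2-TZVP//B3LYP-D3(BJ)/def2-SVP in the gas phase. How far apart do the two zeros lie on the geometry level itself? There, counted from the complex of the two partners the barrier in electronic energy at B3LYP-D3(BJ)/def2-SVP in the gas phase is 5.6 kcal/mol higher than counted from the separated molecules. Keep basis-set superposition in mind: with a double-zeta basis, partners that sit close use each other's basis functions, so the complex and the saddle point both come out a few kcal/mol too low relative to the separated molecules.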